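`CC(=O)[N-:6]/[N+:4](C)=[N:2]/C.C[Se][CH:9]=[CH2:1]`

Bonds to make: N2-C9 and N6-C1, in this reaction: `CC(=O)[N-:6]/[N+:4](C)=[N:2]/C.C[Se][CH:9]=[CH2:1]>>C[Se][C@H:9]1[N:2](C)[N:4](C)[N:6](C(C)=O)[CH2:1]1`. The step drawn here, read from left to right, is a 1,3-dipolar cycloaddition of an azimine to an alkene. The azimine is an open chain of three nitrogens, N2, N4 and N6, neutral overall but drawn with two formal charges. N6, at one end of the chain, carries the formal negative charge and an acetyl group, with the carbonyl carbon bonded straight to it. N4, in the middle, carries the formal positive charge and a methyl group. N2, at the other end, carries a methyl group and is joined to N4 by a double bond. The alkene is a small partner, with its double bond between C9 and C1. C9 carries one hydrogen and a selenium atom, and that selenium carries a methyl group. C1 is a plain methylene end with two hydrogens. The two ends of the nitrogen chain meet the two alkene carbons: N2 pairs with the selenium-bearing C9, and N6 pairs with the methylene end C1. N2-C9 forms and N6-C1 forms in the same step. N2-N4 drops to a single bond, and C9-C1 drops to a single bond. What is new in the product is a saturated five-membered ring of three nitrogens in a row and two carbons, with no formal charge on any atom. C9 now bears the selenium group, one hydrogen and two ring bonds, and it is drawn as a stereocentre with a defined configuration. On geometries from B3LYP-D3(BJ)/def2-SVP throughout: electronic energies in the gas phase, with barriers from the separated molecules. The transition state computed for this step is the endo one. This step's barrier reads 6.5 kcal/mol at B3LYP-D3(BJ)/def2-SVP and 12.3 kcal/mol at B3LYP-D3(BJ)/def2-TZVP, a move by +5.8 kcal/mol. Of its class 162 steps are computed alike: for them that move has a median of +6.4 kcal/mol, and eight of ten lie between +4.5 kcal/mol and +7.8 kcal/mol: this step lies inside that span. What to allow for on a next step of this class computed alike: 1.9 kcal/mol around the barrier at B3LYP-D3(BJ)/def2-SVP with the class's median added, as in eight of ten or more of these steps. This step's own sum, 12.9 kcal/mol, misses its barrier at B3LYP-D3(BJ)/def2-TZVP by 0.6 kcal/mol: within the allowance; taken as it is, the barrier at B3LYP-D3(BJ)/def2-SVP misses that at B3LYP-D3(BJ)/def2-TZVP by 5.8 kcal/mol; this step is itself among the 162 steps counted.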